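Put yourself in the forecaster's seat, with nothing but two drawings in front of you. On seeing them the forecaster thought at once of a three-atom unit adding across a double bond in a single event. Before we follow that thought, let us fix the names: partner A is `CC[C:5](C)=[N+:1]=[N-:9]`, which bears N1, C5 and N9, and partner B is `[CH2:8]=[CH:7]C`, which bears C7 and C8. The whole step, with its labels, is `CC[C:5](C)=[N+:1]=[N-:9].C[CH:7]=[CH2:8]>>CC[C@:5]1(C)[N:1]=[N:9][CH2:8][C@@H:7]1C`.

What can you read off the drawing yourself? C5 carries an ethyl group and a methyl group and is joined to N1, which is joined to the terminal N9. In the alkene, C7 carries a methyl group and C8 is the methylene end. C5-C7 forms and N9-C8 forms, so a ring closes, and the reacting atoms make a ring of five at the transition state. The product is `CC[C@]1(C)N=NC[C@@H]1C`.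

Now the reasoning. The forecaster argued that nothing is cut outright, so that the cost should come from bending both molecules into a shape that allows overlap. It reasoned that the two alkyl groups would push electron density onto C5 and make it the nucleophilic end. The forecaster judged the alkene, which has no withdrawing group, to be a mediocre electronic match. It also expected the meeting of a carbon with no hydrogen left and a carbon bearing a methyl group to add to the cost, and the barrier was guessed accordingly.

What about the geometry? The forecaster reasoned that a nucleophilic C5 would drive the attack, so that the carbon-carbon contact should be the tighter one and the nitrogen-carbon contact the more open. It expected the substituents at the two carbons to keep even that contact somewhat stretched. The forecaster thought that both distances would still be well away from ring bond lengths and that the fragments would keep much of their shape. From this it concluded that the transition state should be central.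

Now you may look at the optimised saddle point. Start with the carbon-carbon contact, where the structure has C5-C7 at 2.29 Å at the transition state. The forecast of 2.30 Å for C5-C7 is 0.01 Å longer than the calculated value and counts as a hit. And the contact to nitrogen? There you find N9-C8 at 2.24 Å. For this second distance, the forecast of 2.50 Å for N9-C8 is 0.26 Å longer than the calculated value. To see where these distances are heading, note that the ring, once closed, has C5-C7 at 1.56 Å at the product end of the path and N9-C8 at 1.49 Å.

How high is the climb? A convention comes in here: barriers are counted from the separated molecules; unless something else is named they are given in electronic energy, in the gas phase, at ωB97X-D/def2-TZVP//B3LYP-D3(BJ)/def2-SVP. Several functionals and basis sets were tried on the same geometries, and keeping the structures of the saddle point and of the minima on both sides as B3LYP-D3(BJ)/def2-SVP gave them, the barrier in electronic energy above the separated molecules in the gas phase is 11.2 kcal/mol at B3LYP-D3(BJ)/def2-SVP, 13.7 kcal/mol at B3LYP-D3(BJ)/def2-TZVP, 13.5 kcal/mol at M06-2X/6-311+G(d,p), 14.0 kcal/mol at ωB97X-D/def2-SVP and 16.2 kcal/mol at ωB97X-D/def2-TZVP. On the height, then, the blind forecast of 23.5 kcal/mol for the barrier in electronic energy above the separated molecules at ωB97X-D/def2-TZVP//B3LYP-D3(BJ)/def2-SVP in the gas phase lies 7.3 kcal/mol over the calculated value. The medium is a question you will ask next, and the answer for the polar case is that going from the gas phase to the SMD (solvation model based on density) continuum model of acetonitrile at B3LYP-D3(BJ)/def2-SVP, in electronic energy, moves the barrier, counted from the separated molecules, by 0.5 kcal/mol, which counts as about the same. At the other side of the saddle point the ring formation comes with a -38.2 kcal/mol reaction energy in electronic energy between the separate, relaxed molecules of the two sides at ωB97X-D/def2-TZVP//B3LYP-D3(BJ)/def2-SVP in the gas phase.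

How far have the bonds come when the top is reached? One more definition is needed: by bond order is meant the Wiberg bond order in the IAO basis, by charge the IAO charge, at B3LYP-D3(BJ)/def2-SVP. With that in hand, the bond order of C5-C7 at the transition state, 0.34, and that of N9-C8, 0.32, are about the same. The bonds already present at the start can be read in the same way, and the calculation shows a bond order of 1.59 for C7-C8 at the transition state and a bond order of 2.26 for N1-N9. Counted against the finished ring, the two forming bonds have made 34% of their change in bond order on average. Along the whole path the path runs in one stage, with a synchronicity of 0.96 at the transition state. That leaves the place of the saddle point on the path: the blind forecast that the transition state would be central does not hold: this is an early transition state.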